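Which groups sit on or next to the reacting atoms of `c1ccc(O[C:4]([CH:7]=[C:9]=[O:1])=[O:6])cc1.C[C:5](C(F)(F)F)=[O:3]>>C[C@:5]1(C(F)(F)F)[O:6][C:4](Oc2ccccc2)=[CH:7][C:9](=[O:1])[O:3]1`? In the alpha-oxoketene `[O:1]=[C:9]=[CH:7][C:4](=[O:6])Oc1ccccc1`, C4 is the carbon of an ester group: it carries its carbonyl oxygen O6, a phenoxy group and C7. C7 bears one hydrogen and stands between C4 and C9. C9 is the ketene carbon, with a double bond to C7 and a double bond to O1, and it bears no further group. In the ketone `C[C:5](=[O:3])C(F)(F)F`, C5 is the carbonyl carbon. It bears a methyl group and a trifluoromethyl group, and O3 is its carbonyl oxygen.

What kind of step is this?

The step drawn here, read from left to right, is a [4+2] cycloaddition of an alpha-oxoketene with a carbonyl compound to a 1,3-dioxin-4-one.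

Which bonds are new? Two bonds form. O6-C5 joins the ester oxygen O6 to the ketone carbon C5, and C9-O3 joins the ketone oxygen O3 to the ketene carbon C9. The alpha-oxoketene thus offers an oxygen and a carbon at the two ends of the chain O6, C4, C7, C9, and the ketone offers the carbon and the oxygen of its carbonyl group. No atom leaves either molecule, and no two atoms bonded in the reactants are parted in the product.

What becomes of the bonds already there? O6-C4 drops to a single bond. C5-O3 drops to a single bond. C7-C9 drops to a single bond. C4-C7 rises to a double bond.

What does the product look like as drawn? In `C[C@@:5]1(C(F)(F)F)[O:3][C:9](=[O:1])[CH:7]=[C:4](Oc2ccccc2)[O:6]1` a six-membered ring runs through C5, O6, C4, C7, C9 and O3, and O3 closes back onto C5. C5 now stands between the two ring oxygens and still bears the methyl group and the trifluoromethyl group, so it carries four different groups and is drawn with one configuration. C4 bears the phenoxy group and O6 and has its double bond to C7, which bears its one hydrogen. O1 is the carbonyl oxygen on C9, and C9 is bonded to the ring oxygen O3.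

How far a bond has come means the share that it has made of its change in Wiberg bond order between the path's two ends; energies are electronic, at B3LYP-D3(BJ)/def2-SVP, in the gas phase, counted from the complex of the two partners. This step's barrier is 8.4 kcal/mol and its reaction energy -12.2 kcal/mol. The saddle point has O6-C5 at 1.96 Å (bond order 0.30) and C9-O3 at 1.92 Å (bond order 0.32). On the mean the two forming bonds have come 33% of their way at the saddle point; the 91 steps of its class computed alike show a median of 24%, eight of ten between 21% and 31%: this step lies over the upper end of that span. These steps split at their median reaction energy, -23.1 kcal/mol: the more downhill half has its saddle points at a median of 23%, the other half at 27%: in this class the bonds have come less far at the saddle points of the more downhill steps; this step is of the less downhill half. Three classes computed alike, in the order of their median reaction energies, each with that median and with the median of how far the bonds have come at its saddle points: a gas-phase insertion of a singlet carbene into the O-H bond of a single alcohol molecule, 31 steps: -60.7 kcal/mol, 59%; this step's class, 91 steps: -23.1 kcal/mol, 24%; a loss of carbon dioxide from a 1,3,4-oxathiazol-2-one to a nitrile sulfide, 144 steps: +8.4 kcal/mol, 62%. In this step's class the bonds have come within 7 points of the class's median in eight of ten or more of the steps: so much to allow for on a next step of the class; less far the more downhill that next step is.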